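`C[Si](C)(C)O[C:1](=[CH2:8])[N-:7][N+:5]#[C:3]C`

The bond to be made is C3-C8, and the bonds whose drawn order changes are N7-C1, C3-N5 and C1-C8, all in the reaction `C[Si](C)(C)O[C:1](=[CH2:8])[N-:7][N+:5]#[C:3]C>>C[Si](C)(C)O[C:1]1=[N:7][N:5]=[C:3](C)[CH2:8]1`. As drawn, from left to right, this step is a 1,5-electrocyclisation of an N-vinyl nitrile imine. The reactant `[CH2:8]=[C:1]([N-:7][N+:5]#[C:3]C)O[Si](C)(C)C` is an open chain with two formal charges, positive on N5 and negative on N7. At one end of the chain stands C3, which carries a methyl group and a triple bond to N5. At the other end stands C8, a methylene end with two hydrogens and a double bond to C1. C1 bears the trimethylsilyloxy group and a single bond to N7. The product `C[C:3]1=[N:5][N:7]=[C:1](O[Si](C)(C)C)[CH2:8]1` is a neutral five-membered ring with two adjacent nitrogen atoms. The new bond C3-C8 closes this ring by joining the two chain ends. C3 has two neighbouring atoms in the reactant and three in the product, while C8 has three in the reactant and four in the product. Of the bonds drawn in the reactant, none breaks outright. C3-N5 drops to a double bond, C1-C8 drops to a single bond, and N7-C1 rises to a double bond. In the product, the trimethylsilyloxy group stands on one carbon-nitrogen double bond and the methyl group on the other. The class is one in which one molecule becomes another; the level is B3LYP-D3(BJ)/def2-SVP in the gas phase, for geometries and harmonic frequencies too; a reaction energy here is the product side's energy less the reactant side's, taken between the reactant and the product, each at its lowest located minimum. This step has an electronic reaction energy of -43.8 kcal/mol; with zero-point energy it stands at -41.9 kcal/mol: a correction of +1.9 kcal/mol. Zero-point energy is what vibrations hold even at absolute zero; the number of molecules stays the same, so no free motion is traded for vibration: the correction comes from vibrations that have grown stiffer or softer. Taking every class together, over 14,077 computed steps in which one molecule becomes another, none larger than 26 non-hydrogen atoms, the corrections centre on a median of 0.0 kcal/mol, with four in five between -0.9 kcal/mol and +1.8 kcal/mol; so a step of no known class is estimated by its electronic reaction energy unchanged, with 1.8 kcal/mol as the margin. +1.5 kcal/mol is the median correction of 133 counted steps of this one class; four in five of them lie from +1.2 kcal/mol to +1.7 kcal/mol; the step told here stands over that range. Knowing the class sharpens the estimate: add 1.5 kcal/mol to the electronic reaction energy of a further step to reach the one with zero-point energy, margin 0.3 kcal/mol (how far that range reaches from its median); what the margin covers is the correction's spread, not the error of a reaction energy. Worked on this step, the rule by the count of molecules keeps -43.8 kcal/mol; computed: -41.9 kcal/mol; 1.9 kcal/mol apart, outside the count's margin of 1.8 kcal/mol. With the class's median instead, -43.8 kcal/mol plus 1.5 kcal/mol makes -42.3 kcal/mol, 0.4 kcal/mol away from the computed -41.9 kcal/mol, outside the class's margin of 0.3 kcal/mol; on this step the class's rule is the closer of the two. With the geometries unchanged, a better level, ωB97M-V/def2-TZVP, gives this step an electronic reaction energy of -54.1 kcal/mol.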